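`C/[N:3]=[N+:5](\C)[N-:1]C(=O)C(F)(F)F.Br[C:9]#[CH:6]>>C[N:3]1[N:5](C)[N:1](C(=O)C(F)(F)F)[CH:6]=[C:9]1Br`

`C/[N:3]=[N+:5](\C)[N-:1]c1ccccc1F.Br[C:9]#[CH:6]>>C[N:3]1[N:5](C)[N:1](c2ccccc2F)[CH:6]=[C:9]1Br`

Each of the two reactions drawn here, read from left to right, is a 1,3-dipolar cycloaddition of an azimine to an alkyne.

Same in the trifluoroacetyl member and the 2-fluorophenyl member: the alkyne is bromoacetylene, with bromine on C9 and hydrogen on C6, and the azimine has a chain of three nitrogens, N3, N5 and N1. N3 carries a methyl group and is drawn double-bonded to N5. N5 carries the second methyl group and the formal plus charge. N1 is singly bonded to N5 and carries the formal minus charge.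

The bond changes are shared as well. N3-C9 forms and N1-C6 forms. No bond breaks in either drawing. N3-N5 drops to a single bond. C9-C6 is drawn triple in the alkyne and double in the product.

The one group that changes is the one on N1, and N1 is itself a reacting atom, one end of the new bond N1-C6. In the trifluoroacetyl member, N1 is bonded to the carbonyl carbon of the group, and that carbon's other carbon neighbour bears three fluorines. In the 2-fluorophenyl member, N1 is bonded to a benzene ring carbon, with fluorine on the adjacent ring carbon.

Each product is a neutral five-membered ring made of N3, N5, N1, C6 and C9, with no formal charges. The methyl groups stay on N3 and N5, and the varied group stays on N1.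

Gaps of 1.0 kcal/mol or less are left uncalled; the two barriers have the same kind of zero: the separated molecules; the energies at both levels rest on the geometries optimised at B3LYP-D3(BJ)/def2-SVP; electronic energy and the gas phase apply to every barrier here.

The barriers at M06-2X/def2-TZVP are 13.7 kcal/mol for the trifluoroacetyl member and 14.8 kcal/mol for the 2-fluorophenyl member; the trifluoroacetyl member's is the lower by 1.1 kcal/mol.

At ωB97M-V/def2-TZVP the calculation gives 11.9 kcal/mol for the trifluoroacetyl member and 13.3 kcal/mol for the 2-fluorophenyl member: the two lie 1.4 kcal/mol apart, and the trifluoroacetyl member has the lower barrier.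

The change from M06-2X/def2-TZVP to ωB97M-V/def2-TZVP moves the trifluoroacetyl member's barrier by -1.8 kcal/mol and the 2-fluorophenyl member's by -1.5 kcal/mol: the gap (the 2-fluorophenyl member's barrier less the trifluoroacetyl member's) goes from +1.1 kcal/mol to +1.4 kcal/mol and so moves by 0.3 kcal/mol.

Over 570 counted pairs, made of 377 reactions of this class, a gap moves by 0.4 kcal/mol in the median where a barrier moves by 1.0 kcal/mol (sizes alone), and by 0.8 kcal/mol or less in eight pairs of ten; the order that is called at M06-2X/def2-TZVP, in 402 pairs, stands at ωB97M-V/def2-TZVP in 358, is turned round in none and is too close to call in 44; this pair is one of those counted.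

Where a further pair of the class comes in, take the gap at M06-2X/def2-TZVP as the estimate of the gap at ωB97M-V/def2-TZVP, usually to within 0.8 kcal/mol; a single barrier is another matter: its median move, 1.0 kcal/mol, is at least twice the gap's, 0.4 kcal/mol; these numbers are on the change of level alone, not on how true either level is.

The gap of this pair moves by 0.3 kcal/mol, which lies within the 0.8 kcal/mol that covers eight cases of ten; the trifluoroacetyl member has the lower barrier at M06-2X/def2-TZVP and at ωB97M-V/def2-TZVP alike: the order holds.

How often such an estimate holds was counted on some computed cases of the class; for further cases it may hold less often.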